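Which bonds change in the step `C=[CH:9][C:4](N)(O)[C:1](C)=O>>C=[C:9]=[C:4](N)O.C[CH:1]=O`, and how high is its barrier? The ring of atoms in which the bonds change has four members at the saddle point: C1, C4, C9 and H9. What changes in this step is this: a carbon-hydrogen bond forms, a carbon-carbon bond breaks, a carbon-hydrogen bond breaks and a carbon-carbon single bond becomes a double bond; the class of this step holds steps that start from one molecule, taken from two public data sets and computed anew, that share one pattern of such changes with it. The class takes in which changing bonds share an atom and leaves out all else in a structure; in size the members go up to 10 non-hydrogen atoms. The reactant is a single open-chain molecule built on C4, a saturated carbon with four different substituents: an amino group, a hydroxyl group, a vinyl group attached through C9, and an acetyl group attached through C1. C9 carries H9 and a double bond to a terminal methylene carbon. C1 is the carbonyl carbon of the ketone, bonded to C4, a methyl group and the carbonyl oxygen, and it carries no hydrogen. C9-H9 breaks and C1-H9 forms: H9 leaves the vinyl carbon for the carbonyl carbon. C4-C1 breaks, which parts the skeleton into two molecules. C4-C9 rises to a double bond. In `C=[C:9]=[C:4](N)O`, an allene, C9 is the central carbon, with double bonds to both neighbours and no hydrogen, and C4 bears the amino and hydroxyl groups. In `C[CH:1]=O`, acetaldehyde, C1 bears the former H9, the methyl group and the oxygen. Measured from the minimum at the reactant end of the path, the two barriers share one level, B3LYP-D3(BJ)/def2-SVP, which also gave geometries and harmonic frequencies; the gas counts as ideal, 1 atm, 298.15 K; in this class one molecule passes through the saddle point. Zero-point energy, thermal enthalpy and entropy all change on the way up; the first two changes, and minus the temperature times the third, make the electronic barrier a free energy of activation. In free energy the barrier of this step reads 86.9 kcal/mol, in electronic energy 90.0 kcal/mol: they differ by the correction, -3.1 kcal/mol. 270 steps counted for the class: a median correction of -3.1 kcal/mol, four in five between -6.1 kcal/mol and -2.0 kcal/mol; this step's correction lies inside that range. An estimate for a further step of the class: its electronic barrier with 3.1 kcal/mol taken off, give or take 3.0 kcal/mol; at least four counted steps in five bear that out. On this step the rule predicts 86.9 kcal/mol, the calculation finds 86.9 kcal/mol, 0.0 kcal/mol away, inside the margin.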